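Look at the reaction as drawn, `C[C:7](=O)[CH:5](O)[N:8]=[C:6]=O>>C[C:7](=O)[C:6](=O)/[N:8]=[CH:5]\O`, and start with what sits on the reacting atoms: C5 carries a hydrogen and a hydroxyl group, C7 is the carbonyl carbon of an acetyl group, and N8 and C6 belong to an isocyanate group. A class here gathers steps in which the same bonds change; in this step a carbon-carbon bond forms, a carbon-carbon bond breaks, a carbon-nitrogen single bond becomes a double bond and a carbon-nitrogen double bond becomes a single bond; its fellow members are steps that start from one molecule, from two public data sets, recomputed here. The sorting looks at the changing bonds and at which of them share an atom, at nothing beyond in the molecule; the members hold up to 10 non-hydrogen atoms.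

What do you have in the reactant, then? You have one open chain. A methyl group and a doubly bonded oxygen sit on C7, and C7 is joined to C5. C5 has four single bonds: to C7, to N8, to the hydroxyl oxygen and to its hydrogen. N8 is doubly bonded to C6, and C6 has two neighbours, N8 and a doubly bonded oxygen.

Which bonds change? C7-C5 breaks and C6-C7 forms, and in the same step C5-N8 rises to a double bond while C6-N8 drops to a single bond. What is new in the product? The acetyl group now stands on C6, which also bears its oxygen and a single bond to N8, and C5 bears its hydrogen and hydroxyl group on a new double bond to N8. Which atoms react at the saddle point? C5, N8, C6 and C7 form a ring of four atoms there.

B3LYP-D3(BJ)/def2-SVP for energies, geometries and harmonic frequencies alike, an ideal gas at 298.15 K and 1 atm; in this class one molecule passes through the saddle point, and barriers count from the minimum at the reactant end of the path. The Gibbs free energy of activation is the electronic barrier plus the changes in zero-point energy and thermal enthalpy, plus the entropy term, which is minus the temperature times the change in entropy. The electronic barrier of this step, 77.8 kcal/mol, becomes 77.7 kcal/mol in free energy: the correction amounts to -0.1 kcal/mol. Over 139 counted steps of the class: a median correction of -2.2 kcal/mol, -4.0 kcal/mol to -0.6 kcal/mol for four in five; this step's correction lies over that range. With only the electronic barrier of a further step in hand: take off 2.2 kcal/mol, keep 1.8 kcal/mol as margin; at least four of five counted steps lay inside. Checked on this step itself: 75.6 kcal/mol from the rule, 77.7 kcal/mol from the calculation, a distance of 2.1 kcal/mol, outside the margin.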